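Question: how far along its path does the saddle point of this step lie, and where does that stand among the steps of its class?

Answer: as drawn in `O=CC[C@:6]1([Cl:4])[N:8]=[N:7]1>>O=CC[C:6][Cl:4].[N:8]#[N:7]`, C6 carries a chlorine atom, Cl4, and a two-carbon chain, and its two remaining bonds go to N8 and N7. The chain begins with a methylene group bonded to C6 and ends in an aldehyde group, whose carbon stands two bonds from C6. N8 and N7 carry no substituents: each is bonded to C6 and to the other nitrogen. As drawn, from left to right, this step is a loss of dinitrogen from a diazirine to a carbene.

The reactant `O=CC[C:6]1([Cl:4])[N:8]=[N:7]1` has a three-membered ring. The members of that ring are C6, N8 and N7. The products are `O=CC[C:6][Cl:4]` and `[N:8]#[N:7]`, and neither of them has a ring. Reading the change bond by bond, two bonds break, C6-N8 and C6-N7, and both of them end on the same carbon. The drawing shows no new bond between atoms that were unbonded in the reactant. N8-N7 is a double bond in the ring as drawn and a triple bond in `[N:8]#[N:7]`. The two nitrogen atoms stay bonded to each other and leave as one molecule. C6 has four neighbours in the reactant and two in `O=CC[C:6][Cl:4]`: Cl4 and the methylene carbon. C6-Cl4 is drawn as a single bond on both sides of the arrow. The atoms of the chain carry no labels, and the methylene group and the aldehyde group appear in `O=CC[C:6][Cl:4]` as they appear in `O=CC[C:6]1([Cl:4])[N:8]=[N:7]1`. The aldehyde carbon stays two bonds from C6 on both sides. The two groups on C6 in the carbene are therefore the same chlorine and the same chain that it carries in the ring. The question for the path is how far C6-N8 and C6-N7 have come at the saddle point.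

At B3LYP-D3(BJ)/def2-SVP in the gas phase: electronic energies, counted from the minimum at the reactant end of the path; a bond's progress is the share made of its change in Wiberg bond order between the path's two ends. 32.6 kcal/mol is the barrier, +11.3 kcal/mol the reaction energy. The saddle point in numbers: C6-N8 2.07 Å (bond order 0.50) and C6-N7 1.75 Å (bond order 0.65). On the mean the two breaking bonds have come 41% of their way at the saddle point; the 58 steps of its class computed alike show a median of 39%, eight of ten between 31% and 42%: this step lies at the upper edge of that span, within a point of its end. Up to a reaction energy of +3.0 kcal/mol, their median, these steps make up the half with the lower reaction energies, with saddle points at a median of 35%; the other half at 41%: in this class the bonds have come less far at the saddle points of the steps with the lower reaction energies; this step is of the half with the higher reaction energies. Three classes, computed alike and ordered by their median reaction energies, each with that median and, behind it, the median of how far the bonds have come at its saddle points: 127 steps of the kind a 1,2-shift of hydrogen in a singlet carbene: -55.2 kcal/mol, 48%; 251 steps of the kind a [2+2] cycloaddition of two ketenes to a 4-alkylidene beta-lactone (the diketene type): -30.7 kcal/mol, 33%; this step's own class, 58 steps: +3.0 kcal/mol, 39%. On a next step of this step's class allow for 8 points to either side of the class's median: eight of ten or more of its steps lie within that; less far the lower that next step's reaction energy. At the more reliable ωB97M-V/def2-TZVP the median reaction energy for this step's class would be about -2 kcal/mol in place of +3.0 kcal/mol, so over half of the steps counted for it are downhill, not uphill.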